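What could the forecaster see, and what not? It had the drawn structures and the list of bonds that change, and it had no number from the calculation. The step as drawn is `C[C:4](N)=[CH2:2].[H]/N=[CH:1]\[CH:8](C=C)[NH2:6]>>[H]/[N:6]=[CH:8]/C=C.[H]/N=[CH:1]\[C:4](C)(N)[CH3:2]`. Partner A is `[H]/N=[CH:1]\[CH:8]([NH2:6])C=C`, which bears C1, N6, H6 and C8, and partner B is `[CH2:2]=[C:4](C)N`, which bears C2 and C4.

What can anyone read off these drawings? In partner A, C1 carries a double bond to a nitrogen and a single bond to C8. C8 in turn carries a vinyl group and the amino nitrogen N6, and H6 sits on N6. In partner B, C4 carries a methyl group and an amino group, and a double bond joins it to the methylene end C2. Across the step C4-C1 forms and C2-H6 forms, while H6-N6 breaks and C1-C8 breaks. C8-N6 rises to a double bond and C4-C2 drops to a single bond. The reacting atoms C4, C1, C8, N6, H6 and C2 form a ring of six atoms at the transition state.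

From these drawings alone, what was there to reason with? The forecaster reasoned that the bonds lost and gained would nearly balance, and that the transition state should therefore lie near the middle of the coordinate. It thought the amino group on C4 and the imine nitrogen on C1 would lower the barrier. It reasoned that breaking a carbon-carbon bond without a catalyst would still cost energy. The barrier should come from weighing those two considerations against each other. The forecaster pictured C4-C1 as long, like a partly formed carbon-carbon bond in an ene-type ring. It expected H6-N6 to be stretched, with the proton in flight.

Now the calculation, one question at a time. What sort of path has to be described at all? The path has a single stage. The next thing to know is the length of the new carbon-carbon bond. The calculation has C4-C1 measuring 1.53 Å at the product end of the path, and the optimised saddle point comes with C4-C1 measuring 1.87 Å at the transition state. The forecast of 2.20 Å for C4-C1 came out 0.33 Å too long.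

What about the bond that loses the proton? The computed path starts from H6-N6 measuring 1.02 Å at the reactant end of the path and reaches H6-N6 measuring 1.10 Å at the transition state. The forecast of 1.25 Å for H6-N6 came out 0.15 Å too long.

Two of the four bonds remain to be measured. The breaking bond has C1-C8 measuring 1.53 Å at the reactant end of the path and then C1-C8 measuring 2.06 Å at the transition state. The bond that receives the proton shows C2-H6 measuring 1.64 Å and C2-H6 measuring 1.10 Å at the product end of the path.

A common scale for the four bonds comes next: bond orders are Wiberg bond orders in the IAO basis and charges are IAO charges, at B3LYP-D3(BJ)/def2-SVP. On that scale, C4-C1 stands at 61% of its change in bond order at the transition state, and C1-C8 stands at 57% of its change in bond order. For the proton's two bonds, H6-N6 stands at 22% of its change in bond order, and C2-H6 stands at 20% of its change in bond order. At the transition state, H6-N6 and C2-H6 are about equally far along. Along the path C4-C1 changes before C2-H6, and along the path C4-C1 changes before H6-N6. The two remaining bonds of the ring carry a bond order of 1.29 for C8-N6 at the transition state and a bond order of 1.27 for C4-C2. What does all of this give for the whole structure? The four forming and breaking bonds have made 40% of their change in bond order on average, with a synchronicity of 0.69 at the transition state. The blind forecast that the transition state would be central holds: the saddle point is central.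

Energies come next, and they need a stated convention: unless something else is named, an energy here is an electronic energy at ωB97M-V/def2-TZVP on geometries from B3LYP-D3(BJ)/def2-SVP in the gas phase, and a barrier is counted from the separated molecules. How much energy separates the two ends of the step? The calculation has a -3.9 kcal/mol reaction energy in electronic energy between the separate, relaxed molecules of the two sides at ωB97M-V/def2-TZVP//B3LYP-D3(BJ)/def2-SVP in the gas phase.

What does it cost to bring the partners into the shape of the saddle point? The electronic distortion energy of partner A at B3LYP-D3(BJ)/def2-SVP in the gas phase, 60.1 kcal/mol, is larger than that of partner B, 30.9 kcal/mol. Against this cost stands an electronic interaction energy of -29.9 kcal/mol between the two distorted partners at the transition state at B3LYP-D3(BJ)/def2-SVP in the gas phase.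

How high, then, is the saddle point? A first answer is a 61.2 kcal/mol barrier in electronic energy above the separated molecules at B3LYP-D3(BJ)/def2-SVP in the gas phase. The second answer, and the one to weigh, is a 75.3 kcal/mol barrier in electronic energy above the separated molecules at ωB97M-V/def2-TZVP//B3LYP-D3(BJ)/def2-SVP in the gas phase. The blind forecast of 32.0 kcal/mol for the barrier in electronic energy above the separated molecules at ωB97M-V/def2-TZVP//B3LYP-D3(BJ)/def2-SVP in the gas phase came out 43.3 kcal/mol too low.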